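Which groups sit on the reacting atoms? In `C[C:3](C)=[O+:9][O-:2].Fc1c(F)c(F)c(C[OH:6])c(F)c1F>>C[C:3](C)([O:9][OH:2])[O:6]Cc1c(F)c(F)c(F)c(F)c1F`, two methyl groups sit on C3 of the left-hand molecule, and a methylene carbon sits on O6 of its partner, linking that oxygen to a benzene ring with five fluorine atoms.

The step drawn here, read from left to right, is an addition of the O-H bond of a single water or alcohol molecule across a carbonyl oxide, computed in the gas phase.

What are the two molecules on the left? In `C[C:3](C)=[O+:9][O-:2]`, C3, O9 and O2 form a chain of three atoms: C3 is double-bonded to O9, O9 carries a formal positive charge, and O2, at the end of the chain, carries a formal negative charge. In `[OH:6]Cc1c(F)c(F)c(F)c(F)c1F`, O6 holds H6 as an alcohol group, and the molecule as a whole is neutral.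

What stands on the right? One neutral molecule, `C[C:3](C)([O:9][OH:2])[O:6]Cc1c(F)c(F)c(F)c(F)c1F`, in which the two partners are joined. Neither O9 nor O2 carries a formal charge there. C3 has four single bonds, and O6 sits between C3 and the methylene carbon.

Which bonds are new? C3-O6 forms, between the carbon of the chain and the alcohol oxygen. O2-H6 forms at the end of the chain, on the oxygen that carried the negative charge.

Which bonds are gone or changed? O6-H6 breaks. C3-O9 drops to a single bond.

Energies, geometries and harmonic frequencies alike come from B3LYP-D3(BJ)/def2-SVP, gas phase; in this class two molecules become one; a reaction energy here is the product side's energy less the reactant side's, taken between the separate, relaxed molecules of the two sides.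

The electronic reaction energy of this step, -45.0 kcal/mol, becomes -41.6 kcal/mol with zero-point energy: the correction amounts to +3.4 kcal/mol.

Zero-point energy is what vibrations hold even at absolute zero; one molecule made from two has more vibrations than the two had together.

Class aside, over 22,029 computed steps in which two molecules become one, none larger than 28 non-hydrogen atoms, the median of the corrections is +4.5 kcal/mol and four in five fall between +3.4 kcal/mol and +5.6 kcal/mol; without a class to go by, the estimate is the electronic reaction energy plus 4.5 kcal/mol, give or take 1.1 kcal/mol. That margin comes from the classes counted, most of them cycloadditions, and holds less often outside them.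

+3.7 kcal/mol is the median correction of 95 counted steps of this one class; four in five of them lie from +2.9 kcal/mol to +4.9 kcal/mol; this step's own correction lies inside that range.

For a further step of the class: add 3.7 kcal/mol to its electronic reaction energy to obtain the one with zero-point energy; margin 1.2 kcal/mol, that range's farthest reach from its median; the two margins come from how far the corrections scatter; the error of the level itself is in neither.

Worked on this step, the rule by the count of molecules gives -40.5 kcal/mol; computed: -41.6 kcal/mol; 1.1 kcal/mol apart, inside the count's margin of 1.1 kcal/mol.

Worked with the class's median, -45.0 kcal/mol plus 3.7 kcal/mol comes to -41.3 kcal/mol, 0.3 kcal/mol from the computed -41.6 kcal/mol, inside the class's margin of 1.2 kcal/mol; the nearer estimate is the class's.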